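What does each reacting atom carry when this pyrone meets this alkene, and which bonds change between them?

Here is the reaction as drawn: `COC(=O)[c:5]1c(=O)o[cH:1][cH:6][cH:9]1.COC(=O)O[CH:4]=[CH2:8]>>COC(=O)O[C@@H:4]1[C@@:5]2(C(=O)OC)C(=O)O[C@H:1]([CH:6]=[CH:9]2)[CH2:8]1`. As drawn, from left to right, this step is a Diels-Alder reaction of a 2-pyrone with an alkene.

Start with the pyrone, `COC(=O)[c:5]1[cH:9][cH:6][cH:1]oc1=O`. Its ring has six members: five carbons and one oxygen. C5 bears a methyl ester group, and its two ring neighbours are C9 and the lactone carbonyl carbon, which makes C5 the point where two carbonyl groups are attached. C1 carries one hydrogen and is bonded to the ring oxygen. Between C5 and C1 lie C9 and C6, each with one hydrogen, and these four carbons make up the diene.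

Now the alkene, `[CH2:8]=[CH:4]OC(=O)OC`. C4 carries one hydrogen and the oxygen of a methyl carbonate group. C8 is a methylene end with two hydrogens.

Two bonds form. C5-C4 joins the ester-bearing carbon of the pyrone to the oxygen-bearing carbon of the alkene. C1-C8 joins the ring carbon beside the ring oxygen to the methylene end. In the alkene, C4-C8 drops to a single bond. In the pyrone, C5-C9 and C6-C1 each drop to a single bond, while C9-C6 rises to a double bond. No bond breaks.

The product is `COC(=O)O[C@H:4]1[CH2:8][C@H:1]2[CH:6]=[CH:9][C@:5]1(C(=O)OC)C(=O)O2`. New in it is an all-carbon ring of six members, running through C5, C4, C8, C1, C6 and C9, and the lactone unit now bridges C5 and C1. C5 bears the ester group, the lactone carbonyl carbon, C9 and C4. C1 bears its hydrogen, the lactone oxygen, C6 and C8. C4 keeps its hydrogen and carbonate oxygen, and C8 is a methylene group between C4 and C1.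

Both barriers count from the separated molecules, at B3LYP-D3(BJ)/def2-SVP in the gas phase, with geometries and harmonic frequencies of that level; in this class two molecules meet at the saddle point. The energy that vibrations keep at absolute zero, the zero-point energy, differs between starting point and saddle point: that difference is added. This reaction's barrier: 9.3 kcal/mol in electronic energy, 11.0 kcal/mol with zero-point energy; the correction is +1.7 kcal/mol. In the 34 reactions counted for this class the median correction is +1.5 kcal/mol, four in five from +1.3 kcal/mol to +1.7 kcal/mol. Among these reactions a correction of +1.5 kcal/mol brought the electronic barrier to the one with zero-point energy, within a margin of 0.2 kcal/mol, in at least four cases in five. For this reaction the sum is 10.8 kcal/mol, the computed barrier 11.0 kcal/mol: a gap of 0.2 kcal/mol, inside the margin.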